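Three drawn bonds change in `C1CC([C:8]2([C:5](=[O:6])[N-:7][Cl:3])CCC2)C1>>C1CC([C:8]2([N:7]=[C:5]=[O:6])CCC2)C1.[Cl-:3]`: C8-N7 forms, C8-C5 breaks and N7-Cl3 breaks. C5-N7 rises to a double bond, and the chlorine leaves as chloride. Both four-membered rings stand unchanged on the two sides of the arrow.

The step drawn here, read from left to right, is a Hofmann rearrangement of an N-haloamide anion to an isocyanate and a halide ion.

Two questions are open. How high is the saddle point between these structures? And how many numbers can that one saddle point carry, once the kind of energy and the starting point of the count are allowed to vary?

For the height, a convention has to come first. Energies are given in electronic energy at ωB97M-V/def2-TZVP//B3LYP-D3(BJ)/ma-def2-SVP (with p functions on hydrogen) in a conductor-like polarizable continuum model of water and a barrier is counted from the reactant at its lowest located minimum, unless something else is named; the geometries were optimised in that medium too. Under it the reactant faces a barrier that comes to 20.0 kcal/mol above the reactant at its lowest located minimum, in electronic energy at ωB97M-V/def2-TZVP//B3LYP-D3(BJ)/ma-def2-SVP (with p functions on hydrogen) in a conductor-like polarizable continuum model of water.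

Where does the barrier stand when the bare electronic energy gives way to the next kind, with the vibrations counted at their zero point? The step then shows a barrier that comes to 18.4 kcal/mol above the reactant at its lowest located minimum, in electronic energy with zero-point energy at ωB97M-V/def2-TZVP//B3LYP-D3(BJ)/ma-def2-SVP (with p functions on hydrogen) in a conductor-like polarizable continuum model of water.

What does enthalpy make of the same saddle point? The calculation places it at a barrier that comes to 18.7 kcal/mol above the reactant at its lowest located minimum, in enthalpy at ωB97M-V/def2-TZVP//B3LYP-D3(BJ)/ma-def2-SVP (with p functions on hydrogen) in a conductor-like polarizable continuum model of water.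

Next in line is free energy, where the harmonic treatment of every vibration brings a barrier that comes to 17.9 kcal/mol above the reactant at its lowest located minimum, in free energy (harmonic, 1 atm) at ωB97M-V/def2-TZVP//B3LYP-D3(BJ)/ma-def2-SVP (with p functions on hydrogen) in a conductor-like polarizable continuum model of water.

The treatment of low modes after Grimme gives each vibration an entropy between that of a harmonic oscillator and that of a free rotor, closer to the rotor the softer the vibration, and keeps zero-point energy and enthalpy harmonic. With that treatment the step shows a barrier that comes to 18.0 kcal/mol above the reactant at its lowest located minimum, in free energy (low modes after Grimme, 1 atm) at ωB97M-V/def2-TZVP//B3LYP-D3(BJ)/ma-def2-SVP (with p functions on hydrogen) in a conductor-like polarizable continuum model of water.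

One choice of this kind remains, the standard state. The harmonic treatment, taken at the other standard state, carries a barrier that comes to 17.9 kcal/mol above the reactant at its lowest located minimum, in free energy (harmonic, 1 M) at ωB97M-V/def2-TZVP//B3LYP-D3(BJ)/ma-def2-SVP (with p functions on hydrogen) in a conductor-like polarizable continuum model of water. The treatment of low modes, taken at that standard state, carries a barrier that comes to 18.0 kcal/mol above the reactant at its lowest located minimum, in free energy (low modes after Grimme, 1 M) at ωB97M-V/def2-TZVP//B3LYP-D3(BJ)/ma-def2-SVP (with p functions on hydrogen) in a conductor-like polarizable continuum model of water.

From where is the climb counted? All the barriers so far start from the reactant at its lowest located minimum. The minimum at the reactant end of the path is a starting point of its own, and it carries a barrier that comes to 20.0 kcal/mol above the minimum at the reactant end of the path, in electronic energy at ωB97M-V/def2-TZVP//B3LYP-D3(BJ)/ma-def2-SVP (with p functions on hydrogen) in a conductor-like polarizable continuum model of water.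

Where does the step lead, once the isocyanate and the chloride stand at the far end of the path?

The step shows a -41.7 kcal/mol reaction energy between the minima at the two ends of the path, in electronic energy at ωB97M-V/def2-TZVP//B3LYP-D3(BJ)/ma-def2-SVP (with p functions on hydrogen) in a conductor-like polarizable continuum model of water.

The path has a -49.2 kcal/mol reaction energy between the minima at the two ends of the path, in electronic energy at B3LYP-D3(BJ)/ma-def2-SVP (with p functions on hydrogen) in a conductor-like polarizable continuum model of water.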